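`CC(=O)[CH:5]=[N+:8]=[N-:6].C[C:2]1=[C:4](C)C(=O)OC1=O`

The bonds to be made are C5-C2 and N6-C4, and the reaction as drawn is `CC(=O)[CH:5]=[N+:8]=[N-:6].C[C:2]1=[C:4](C)C(=O)OC1=O>>CC(=O)[C@@H:5]1[N:8]=[N:6][C@:4]2(C)C(=O)OC(=O)[C@:2]12C`. Two bonds form, then, and no bond is lost outright: every other change is a change of order.

Which atoms carry these bonds? In `CC(=O)[CH:5]=[N+:8]=[N-:6]` the chain of C5, N8 and N6 is open: C5 bears one hydrogen and an acetyl group, N8 is drawn with a formal plus charge, and N6, the terminal nitrogen, with a formal minus charge. In the anhydride `C[C:2]1=[C:4](C)C(=O)OC1=O` C2 and C4 are joined by a double bond inside a ring of five atoms, and each of them carries a methyl group and one carbonyl carbon of that ring.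

What skeleton comes out? C5 binds C2 and N6 binds C4, so the two ends of the chain are tied to the two ends of the double bond. In `CC(=O)[C@@H:5]1[N:8]=[N:6][C@:4]2(C)C(=O)OC(=O)[C@:2]12C` C5, N8, N6, C4 and C2 make a new ring of five atoms that shares C2-C4 with the anhydride ring. C2 now binds four carbon atoms, C4 binds three carbon atoms and N6, and the formal charges on N8 and N6 are gone.

Which parts stay as they are? The acetyl group on C5, the two carbonyl groups of the anhydride ring, its ring oxygen and both methyl groups appear unchanged in the product.

What shape does the crossing take? At the transition state C5, N8, N6, C4 and C2 form a ring of five atoms, and a carbonyl group is s-cis to the reacting double bond beside it.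

How high is the pass over that saddle point?

Each number in a solvent rests on single points at the gas-phase geometries, in electronic energy at B3LYP-D3(BJ)/def2-SVP, and is set against the gas phase; the barrier is counted from the complex of the two partners; up to 0.5 kcal/mol counts as about the same.

The calculation finds a barrier of 27.7 kcal/mol in the gas phase for this ring closure.

For acetonitrile, the conductor-like model lowers the barrier by 4.3 kcal/mol; SMD lowers it by 4.5 kcal/mol.

For toluene, the conductor-like model lowers the barrier by 2.1 kcal/mol; SMD lowers it by 1.5 kcal/mol.

In the conductor-like model the barrier comes out 2.2 kcal/mol lower in acetonitrile than in toluene.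

By charge is meant the IAO charge.

The labelled atoms are C5, N8 and N6 of the diazo chain and C2 and C4 of the ring double bond; at them C5-C2 and N6-C4 form, C5-N8 drops to a single bond, C2-C4 drops to a single bond, and N8-N6 is drawn double on both sides.

The labelled atoms bear 0.21 e less charge, whatever its sign, at the transition state than at the reactant end of the path.

Take 100 steps computed alike whose labelled atoms bear over 0.10 e less charge, signs aside, at the transition state: acetonitrile in the conductor-like model lowers the barrier in 30 of them, leaves it about the same in 35 and raises it in 35; this step is among the 30 with the lower barrier; in SMD acetonitrile lowers this step's barrier.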